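`C[C:9]1(C)[CH:5]=[CH:7][CH:2]=[C:6](c2ncco2)[S:1]1`

Two methyl groups sit on C9, the saturated ring carbon of `C[C:9]1(C)[CH:5]=[CH:7][CH:2]=[C:6](c2ncco2)[S:1]1`. S1 is bonded to C9 on one side and to C6 on the other. C6 carries an oxazole ring, and C5, C7 and C2 each carry one hydrogen. The ring as drawn holds two double bonds, C5-C7 and C2-C6.

The step as drawn runs `C[C:9]1(C)[CH:5]=[CH:7][CH:2]=[C:6](c2ncco2)[S:1]1>>C[C:9](C)=[CH:5]/[CH:7]=[CH:2]\[C:6](c1ncco1)=[S:1]`. The step drawn here, read from left to right, is a six-electron ring opening of a 2H-thiopyran, in which the bond from sulfur to the saturated ring carbon breaks, to an open-chain thiocarbonyl compound with a cis middle double bond. S1-C9 breaks. S1-C6 rises to a double bond, C9-C5 rises to a double bond, and C7-C2 rises to a double bond. C5-C7 drops to a single bond, and C2-C6 drops to a single bond.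

From these structures one would expect a single concerted event. The forecaster reasoned that the electrons would reorganize across the ring as S1-C9 stretched. The forecaster expected the path to run in one stage. The forecaster reasoned that the two methyl groups on C9 would help that bond to lengthen. A thiocarbonyl group should carry a weak pi bond, and the ring form should be the more stable of the two. The forecaster inferred that the opening would be uphill. The forecaster argued that an uphill step would have a late transition state. The forecaster judged that the weak bond from sulfur to C9 and the uphill balance would decide the height of the barrier.

Now to the path, from the reactant end onward. Throughout, unless the sentence names something else, read every energy as electronic energy at B3LYP-D3(BJ)/def2-SVP in the gas phase and every barrier as measured from the minimum at the reactant end of the path. Here by bond order is meant the Wiberg bond order in the IAO basis. The bond to follow is S1-C9.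

Where does S1-C9 stand on the climb? The point at 24% of the stretch of the path in which the bonds change has an electronic energy at B3LYP-D3(BJ)/def2-SVP in the gas phase of 14.0 kcal/mol above the minimum at the reactant end of the path, with 2.18 Å for S1-C9 (bond order 0.79).

Where does the transition state lie? The transition state comes at 71% of the stretch of the path in which the bonds change.

How high is that transition state? The calculation gives a barrier of 31.9 kcal/mol above the minimum at the reactant end of the path, in electronic energy at ωB97M-V/def2-TZVP//B3LYP-D3(BJ)/def2-SVP in the gas phase. Beside it stands a barrier of 23.7 kcal/mol above the minimum at the reactant end of the path, in electronic energy at B3LYP-D3(BJ)/def2-SVP in the gas phase. The blind forecast of 27.0 kcal/mol for the barrier in electronic energy above the minimum at the reactant end of the path at B3LYP-D3(BJ)/def2-SVP in the gas phase lies 3.3 kcal/mol over the calculated value.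

On the place of the saddle point along the path, the blind forecast that the transition state would be late holds: at the transition state the breaking bond stands at 73% of its change in bond order; under 40% counts as early and over 60% as late, so it is late; the per cent of the stretch measures something else, the place on the way.

How far has S1-C9 gone beyond the transition state? The point at 75% of the stretch of the path in which the bonds change has an electronic energy at B3LYP-D3(BJ)/def2-SVP in the gas phase of 23.6 kcal/mol above the minimum at the reactant end of the path, with 2.68 Å for S1-C9 (bond order 0.23). The path goes on beyond the point at 75% of that stretch: the energy there is still 6.2 kcal/mol above the minimum at the product end of the path. Overall the calculation finds a 17.4 kcal/mol reaction energy between the minima at the two ends of the path, in electronic energy at B3LYP-D3(BJ)/def2-SVP in the gas phase.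

And the shape of the path? The blind forecast that the path would run in one stage holds: the path runs in one stage.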